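`[N-:2]=[N+:9]=[O:1].Clc1cccc([C:7]#[CH:4])c1`

Two new bonds have to be made, O1-C4 and N2-C7, in `[N-:2]=[N+:9]=[O:1].Clc1cccc([C:7]#[CH:4])c1>>Clc1cccc(-[c:7]2[n:2][n:9][o:1][cH:4]2)c1`. O1 and N2 are the two ends of nitrous oxide, with N9 between them. C4 and C7 are the two carbons of the alkyne: C4 carries the hydrogen, and C7 carries the benzene ring with its chlorine. As drawn, from left to right, this step is a 1,3-dipolar cycloaddition of nitrous oxide to an alkyne. The drawing marks nothing as broken outright. O1-N9, N9-N2 and C4-C7 remain in the product, and the computed order of each goes down from one end of the path to the other. The drawn product holds C7, N2, N9, O1 and C4 in a five-membered ring, with the benzene ring attached at C7.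

The saddle point and the minima on both sides were optimised at B3LYP-D3(BJ)/def2-SVP in the gas phase, and at that saddle point the reacting atoms form a ring of five atoms. Each of the other levels discussed here is a single point on those structures. What remains open is numerical. How high does the saddle point stand above the separated molecules? What energy separates the two ends of the step? And how far do these numbers differ from level to level?

Unless something else is named, barriers are counted from the separated molecules and given in electronic energy, in the gas phase, at B3LYP-D3(BJ)/def2-SVP. The optimisation level itself gives a barrier of 24.6 kcal/mol at B3LYP-D3(BJ)/def2-SVP in the gas phase, in electronic energy, above the separated molecules. For the whole step it returns a -44.6 kcal/mol reaction energy at B3LYP-D3(BJ)/def2-SVP in the gas phase, in electronic energy, between the separate, relaxed molecules of the two sides.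

Take first a level whose basis set differs from that of the optimisation. On the same geometries, it yields a barrier of 27.1 kcal/mol at B3LYP/6-31G(d)//B3LYP-D3(BJ)/def2-SVP in the gas phase, in electronic energy, above the separated molecules. Its value for the whole step is a -44.7 kcal/mol reaction energy at B3LYP/6-31G(d)//B3LYP-D3(BJ)/def2-SVP in the gas phase, in electronic energy, between the separate, relaxed molecules of the two sides. In electronic energy in the gas phase, the change from B3LYP-D3(BJ)/def2-SVP to B3LYP/6-31G(d)//B3LYP-D3(BJ)/def2-SVP raises the barrier, counted from the separated molecules, by 2.5 kcal/mol.

What happens if the basis set stays and another functional takes over? On those geometries, the calculation yields a barrier of 25.0 kcal/mol at PBE0-D3(BJ)/def2-SVP//B3LYP-D3(BJ)/def2-SVP in the gas phase, in electronic energy, above the separated molecules. The whole step then comes to a -50.6 kcal/mol reaction energy at PBE0-D3(BJ)/def2-SVP//B3LYP-D3(BJ)/def2-SVP in the gas phase, in electronic energy, between the separate, relaxed molecules of the two sides. In electronic energy in the gas phase, the change from B3LYP-D3(BJ)/def2-SVP to PBE0-D3(BJ)/def2-SVP//B3LYP-D3(BJ)/def2-SVP moves the barrier, counted from the separated molecules, by 0.4 kcal/mol: the two values count as about the same.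

Two levels remain, which share one basis set and differ in functional. The first of them places the saddle point at a barrier of 33.1 kcal/mol at M06-2X/def2-TZVP//B3LYP-D3(BJ)/def2-SVP in the gas phase, in electronic energy, above the separated molecules. For the whole step it yields a -42.0 kcal/mol reaction energy at M06-2X/def2-TZVP//B3LYP-D3(BJ)/def2-SVP in the gas phase, in electronic energy, between the separate, relaxed molecules of the two sides. In electronic energy in the gas phase, the change from B3LYP-D3(BJ)/def2-SVP to M06-2X/def2-TZVP//B3LYP-D3(BJ)/def2-SVP raises the barrier, counted from the separated molecules, by 8.5 kcal/mol.

The second of them gives a barrier of 32.9 kcal/mol at ωB97X-D/def2-TZVP//B3LYP-D3(BJ)/def2-SVP in the gas phase, in electronic energy, above the separated molecules. Its figure for the whole step is a -42.5 kcal/mol reaction energy at ωB97X-D/def2-TZVP//B3LYP-D3(BJ)/def2-SVP in the gas phase, in electronic energy, between the separate, relaxed molecules of the two sides. In electronic energy in the gas phase, the change from B3LYP-D3(BJ)/def2-SVP to ωB97X-D/def2-TZVP//B3LYP-D3(BJ)/def2-SVP raises the barrier, counted from the separated molecules, by 8.3 kcal/mol.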